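The bonds to be made and broken can be read from the labels of the reaction as drawn, `C/C(C(F)F)=[C:9]1/[CH2:8][C:4](=O)[O:2]1>>CC(C(F)F)=[C:9]=[O:2].O=[C:4]=[CH2:8]`. As drawn, from left to right, this step is a [2+2] cycloreversion of a 4-alkylidene beta-lactone to two ketenes. C8-C9 and C4-O2 are the two bonds that break, and each is a single bond of the ring on the reactant side. That side holds one molecule, `C/C(=[C:9]1/[CH2:8][C:4](=O)[O:2]1)C(F)F`, a lactone built on a four-membered ring. C4 is the carbonyl carbon of the lactone, O2 its ring oxygen, C8 a methylene carbon, and C9 the ring carbon that carries the alkylidene group. The alkylidene carbon bears a methyl group and a difluoromethyl group. The product side holds two molecules. The ketene `CC(=[C:9]=[O:2])C(F)F` takes up C9 and O2 along with the alkylidene carbon and its two groups; the ketene `[CH2:8]=[C:4]=O` takes up C4, its carbonyl oxygen and the methylene carbon C8 with its two hydrogens. The product side shows no connection between atoms that were unbonded in the reactant. O2-C9 rises to a double bond, which gives C9 two double bonds. C8-C4 rises to a double bond, which gives C4 two double bonds as well. Everything here is at B3LYP-D3(BJ)/def2-SVP in the gas phase, the geometries and harmonic frequencies too; the class is one in which one molecule becomes two; both reaction energies are differences between the separate, relaxed molecules of the two sides, product side less reactant side. This step has an electronic reaction energy of 30.4 kcal/mol; with zero-point energy it stands at 25.7 kcal/mol: a correction of -4.7 kcal/mol. Every vibration keeps some energy even at absolute zero, its zero-point energy; one molecule ends as two, so some vibrations have turned into free motion, and the product side holds less zero-point energy. Leaving the class aside and counting all 8,144 computed steps in which one molecule becomes two, none larger than 24 non-hydrogen atoms, the median correction is -3.8 kcal/mol, four in five from -5.0 kcal/mol to -2.4 kcal/mol; where no class is known, take 3.8 kcal/mol off the electronic reaction energy and keep a margin of 1.4 kcal/mol. Among 54 counted steps of this class the median correction is -4.9 kcal/mol; -5.3 kcal/mol to -4.5 kcal/mol holds four in five; this step's own correction lies inside that range. The class's rule gives a further step's reaction energy with zero-point energy as its electronic reaction energy less 4.9 kcal/mol, give or take 0.4 kcal/mol, as far as that range reaches from the median; both margins are on the correction between the two kinds of energy, neither on the level's own error. Worked on this step, the rule by the count of molecules gives 26.6 kcal/mol; computed: 25.7 kcal/mol; 0.9 kcal/mol apart, inside the count's margin of 1.4 kcal/mol. By the class's rule the estimate is 30.4 kcal/mol less 4.9 kcal/mol, or 25.5 kcal/mol: a gap of 0.2 kcal/mol to the computed 25.7 kcal/mol, inside that rule's margin of 0.4 kcal/mol; on this step the class's rule is the closer of the two.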